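I take the drawing as it stands: `COc1ccc(/[CH:6]=[CH:9]/[CH2:1][S@@:5](C)=[O:3])cc1>>COc1ccc([C@@H:6]([CH:9]=[CH2:1])[O:3][S:5]C)cc1`. C6-O3 has to form and C1-S5 has to break. I trace the chain of atoms: O3 sits on S5, S5 on C1, C1 on C9, and C9 on C6. O3 and C6 stand at the two ends of that chain. Their link closes a ring, and at the transition state the reacting atoms form a ring of five atoms. C9-C1 rises to a double bond. C6-C9 drops to a single bond. S5-O3 drops to a single bond, and O3 stays on sulfur. The methyl group stays on S5, and the ring with its methoxy group stays on C6.

The step drawn here, read from left to right, is a [2,3]-sigmatropic rearrangement of an allylic sulfoxide or selenoxide (the Mislow-Evans type).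

Now the climb. How high is the saddle point above the reactant? Does that height hold when I pass from one kind of energy to the next? What happens to it when only the level changes, on the same geometries? And where does the step end?

I fix my terms before any number: unless the sentence names something else, read every energy as electronic energy at ωB97M-V/def2-TZVP on geometries from B3LYP-D3(BJ)/def2-SVP in the gas phase and every barrier as measured from the reactant at its lowest located minimum. I begin with the bare electronic energy. The calculation finds a barrier of 25.9 kcal/mol at ωB97M-V/def2-TZVP//B3LYP-D3(BJ)/def2-SVP in the gas phase, in electronic energy, above the reactant at its lowest located minimum.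

Now I go through the kinds of energy, one term at a time. Zero-point energy is the vibrational energy a molecule keeps even in its lowest state. With that term in place, the step has a barrier of 25.0 kcal/mol at ωB97M-V/def2-TZVP//B3LYP-D3(BJ)/def2-SVP in the gas phase, in electronic energy with zero-point energy, above the reactant at its lowest located minimum. At B3LYP-D3(BJ)/def2-SVP in the gas phase, electronic energy with zero-point energy in place of electronic energy moves the barrier, counted from the reactant at its lowest located minimum, by 0.9 kcal/mol: the two values count as about the same.

Next the step shows a barrier of 24.7 kcal/mol at ωB97M-V/def2-TZVP//B3LYP-D3(BJ)/def2-SVP in the gas phase, in enthalpy, above the reactant at its lowest located minimum. At B3LYP-D3(BJ)/def2-SVP in the gas phase, enthalpy in place of electronic energy lowers the barrier, counted from the reactant at its lowest located minimum, by 1.2 kcal/mol.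

I go on to free energy, with harmonic modes. Here the saddle point stands at a barrier of 25.8 kcal/mol at ωB97M-V/def2-TZVP//B3LYP-D3(BJ)/def2-SVP in the gas phase, in free energy (harmonic, 1 atm), above the reactant at its lowest located minimum. At B3LYP-D3(BJ)/def2-SVP in the gas phase, free energy (harmonic, 1 atm) in place of electronic energy moves the barrier, counted from the reactant at its lowest located minimum, by 0.1 kcal/mol: the two values count as about the same.

Then the low modes, treated after Grimme. That treatment gives a barrier of 25.4 kcal/mol at ωB97M-V/def2-TZVP//B3LYP-D3(BJ)/def2-SVP in the gas phase, in free energy (low modes after Grimme, 1 atm), above the reactant at its lowest located minimum. At B3LYP-D3(BJ)/def2-SVP in the gas phase, free energy (low modes after Grimme, 1 atm) in place of electronic energy moves the barrier, counted from the reactant at its lowest located minimum, by 0.5 kcal/mol: the two values count as about the same.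

The standard state is my last switch. I flip it and keep the harmonic modes, and I get a barrier of 25.8 kcal/mol at ωB97M-V/def2-TZVP//B3LYP-D3(BJ)/def2-SVP in the gas phase, in free energy (harmonic, 1 M), above the reactant at its lowest located minimum. With low modes after Grimme, I arrive at a barrier of 25.4 kcal/mol at ωB97M-V/def2-TZVP//B3LYP-D3(BJ)/def2-SVP in the gas phase, in free energy (low modes after Grimme, 1 M), above the reactant at its lowest located minimum.

Now I hold the geometries still and swap the level. The barrier in electronic energy above the reactant at its lowest located minimum in the gas phase, always with the saddle point and the minima on both sides as optimised at B3LYP-D3(BJ)/def2-SVP, comes to 12.4 kcal/mol at B3LYP-D3(BJ)/def2-SVP, 16.0 kcal/mol at B3LYP/6-31G(d), 23.7 kcal/mol at PBE0-D3(BJ)/def2-TZVP and 25.9 kcal/mol at ωB97M-V/def2-TZVP. I set each level against the one that made the geometries. In electronic energy in the gas phase, the change from B3LYP-D3(BJ)/def2-SVP to B3LYP/6-31G(d)//B3LYP-D3(BJ)/def2-SVP raises the barrier, counted from the reactant at its lowest located minimum, by 3.6 kcal/mol. In electronic energy in the gas phase, the change from B3LYP-D3(BJ)/def2-SVP to PBE0-D3(BJ)/def2-TZVP//B3LYP-D3(BJ)/def2-SVP raises the barrier, counted from the reactant at its lowest located minimum, by 11.3 kcal/mol.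

That leaves the end of the path, with O3 on C6. The step has a -5.0 kcal/mol reaction energy at B3LYP-D3(BJ)/def2-SVP in the gas phase, in electronic energy, between the minima at the two ends of the path. It also has a 3.1 kcal/mol reaction energy at ωB97M-V/def2-TZVP//B3LYP-D3(BJ)/def2-SVP in the gas phase, in electronic energy, between the minima at the two ends of the path.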